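Read from the drawing, the reactant `C=C[C@:1]1([CH2:8][NH2+:4][CH2-:5])C[C:6]1=C` is a three-membered carbon ring. One ring atom, C1, bears a vinyl group and a side chain. The chain begins at the methylene carbon C8, goes on to the positively charged nitrogen N4 and stops at the negatively charged methylene carbon C5. A second ring atom, C6, bears an exocyclic methylene group, and the third ring atom is a plain methylene.

The product `C=C[C:1](C[C:6](=C)[CH2:5][NH2:4])=[CH2:8]` is an open chain. Set beside the reactant, it shows what has to change. The ring bond C6-C1 breaks. The bond N4-C8 breaks. A new bond C5-C6 forms. The bond C1-C8 rises to a double bond. The nitrogen stays attached to C5 and is drawn as a neutral amino group in the product. The reacting atoms C5, N4, C8, C1 and C6 form a ring of five at the saddle point.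

What would one anticipate from the structures alone? The forecaster reasoned that a charge-separated reactant turning into a neutral amine, with a small ring opening in the same event, should give a transition state that comes early. It expected the forming carbon-carbon contact to be long there, since it pictured the carbanion as a soft, delocalised nucleophile, though it was mistaken about the delocalisation: in the reactant, C5 is attached to no π system and its lone pair is localised. The forecaster thought the carbon-nitrogen bond next to the charged nitrogen weak, and it expected that bond to be considerably stretched. The forecaster argued that the vinyl group on C1 would stabilise the developing allylic character at C1 and C8, so that the cleavage should run ahead of the bond formation. For the barrier, the forecaster assumed the usual range for rearrangements of this kind of ylide, which it expected to be lowered by the ring opening and raised by the need to cleave a ring bond.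

Now the geometry. The calculation gives, for the saddle point, lengths of 1.64 Å for C6-C1 and 2.21 Å for N4-C8 and 2.66 Å for C5-C6 at the transition state. On the breaking carbon-nitrogen bond: the forecast of 1.95 Å for N4-C8 is 0.26 Å shorter than the calculated value. On the forming carbon-carbon bond: the forecast of 2.25 Å for C5-C6 is 0.41 Å shorter than the calculated value.

Distances alone do not say how far a bond has changed, and a word on the measure is needed: the charges are IAO charges and the bond orders are of Wiberg's kind, in the IAO basis, at B3LYP-D3(BJ)/def2-SVP on the data set's geometries. The calculation gives N4-C8 with a bond order of 0.33 at the transition state and C5-C6 with a bond order of 0.18. On how far each has come: N4-C8 has made 46% of its change in bond order, and C5-C6 has made 16% of its change in bond order. On these two bonds: the blind forecast that N4-C8 would be further along than C5-C6 at the transition state holds: N4-C8 is further along than C5-C6 at the transition state.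

The ring bond is the remaining one to ask about. For it, C6-C1 has made 18% of its change in bond order at the transition state, and at the transition state, C6-C1 is less advanced than N4-C8. For the fourth changing bond the calculation gives C1-C8 with a bond order of 1.21 at the transition state. Where does the negative charge sit at the saddle point? The calculation finds a charge of -0.32 e on C5 and a charge of -0.40 e on C8. Over the whole set, on average the three forming and breaking bonds stand at 27% of their change in bond order, and this is an early transition state.

Only now do the energies come in, and their convention has to be fixed: barriers are counted from the reactant as the data set optimised it on its own; unless something else is named they are given in electronic energy, in the gas phase, at B3LYP-D3/TZVP. The energies are the RGD1 data set's own, at B3LYP-D3/TZVP; the set assigned the saddle point to this reaction with a trained classifier and reports no path followed from it at a DFT level; bond orders and charges are ours, at B3LYP-D3(BJ)/def2-SVP on the data set's geometries. The data set lists this step in the opposite direction: the side told here as the reactant is the one that it lists as the product, and the barrier told here is counted from the data set's own energies of the saddle point and of that side.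

The calculation gives a 19.5 kcal/mol barrier in electronic energy at B3LYP-D3/TZVP in the gas phase (above the reactant as the data set optimised it on its own). On the barrier: the blind forecast of 15.0 kcal/mol for the barrier in electronic energy at B3LYP-D3/TZVP in the gas phase (above the reactant as the data set optimised it on its own) lies 4.5 kcal/mol under the calculated value. How do the two sides compare? The calculation gives a reaction energy of -87.2 kcal/mol in electronic energy at B3LYP-D3/TZVP in the gas phase (between the molecules of the two sides, each as the data set optimised it on its own). For the way back, the calculation gives a 106.7 kcal/mol reverse barrier in electronic energy at B3LYP-D3/TZVP in the gas phase (above the product as the data set optimised it on its own).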